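A: Look at the structures as drawn: `CC(C)Cc1cc[c:8](-[c:1]2[n:4][o:6][c:9](=O)[o:2]2)o1>>CC(C)Cc1cc[c:8]([N:4]=[C:1]=[O:2])o1.O=[C:9]=[O:6]`. C8 is a furan carbon next to the ring oxygen, and it carries C1 of a five-membered ring. The other carbon next to the furan oxygen carries an isobutyl group.

B: And the five-membered ring?

A: C1 is bonded to C8, N4 and O2. N4 is joined to O6, O6 to C9, and C9 to O2. C9 also carries a carbonyl oxygen.

B: Where do those atoms stand on the right?

A: N4 stands on C8 and is doubly bonded to C1, and C1 is doubly bonded to O2. O6 and C9 leave as carbon dioxide, and C9 keeps its carbonyl oxygen.

B: Then list the bonds for me.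

A: C8-N4 forms. C8-C1, N4-O6 and C9-O2 break. C1-O2 rises to a double bond, and O6-C9 rises to a double bond.

B: What do we call the step?

A: As drawn, from left to right, this step is a loss of carbon dioxide from a dioxazolone to an isocyanate (the Lossen type).

B: How high is the saddle point, and how far does that number differ from level to level? Where were the geometries found?

A: The saddle point and the minima on both sides were optimised at B3LYP-D3(BJ)/def2-SVP, and each other level is a single point on those geometries. The setting, unless another is named: electronic energy, B3LYP-D3(BJ)/def2-SVP, the gas phase, with a barrier measured from the reactant at its lowest located minimum. For this furan the calculation finds a barrier that comes to 39.8 kcal/mol in electronic energy above the reactant at its lowest located minimum at B3LYP-D3(BJ)/def2-SVP in the gas phase.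

B: And the single points, one level at a time?

A: One of them gives a barrier that comes to 45.9 kcal/mol in electronic energy above the reactant at its lowest located minimum at M06-2X/6-311+G(d,p)//B3LYP-D3(BJ)/def2-SVP in the gas phase. Next comes a barrier that comes to 44.5 kcal/mol in electronic energy above the reactant at its lowest located minimum at PBE0-D3(BJ)/def2-TZVP//B3LYP-D3(BJ)/def2-SVP in the gas phase. Then there is a barrier that comes to 44.0 kcal/mol in electronic energy above the reactant at its lowest located minimum at ωB97M-V/def2-TZVP//B3LYP-D3(BJ)/def2-SVP in the gas phase. The remaining level gives a barrier that comes to 44.7 kcal/mol in electronic energy above the reactant at its lowest located minimum at ωB97X-D/def2-TZVP//B3LYP-D3(BJ)/def2-SVP in the gas phase.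

B: Now the reaction energies. What separates the furan with its five-membered ring from the isocyanate and carbon dioxide?

A: The step as a whole carries a reaction energy that comes to -42.1 kcal/mol in electronic energy between the separate, relaxed molecules of the two sides at B3LYP-D3(BJ)/def2-SVP in the gas phase. The single points give a reaction energy that comes to -42.8 kcal/mol in electronic energy between the separate, relaxed molecules of the two sides at M06-2X/6-311+G(d,p)//B3LYP-D3(BJ)/def2-SVP in the gas phase and a reaction energy that comes to -37.3 kcal/mol in electronic energy between the separate, relaxed molecules of the two sides at PBE0-D3(BJ)/def2-TZVP//B3LYP-D3(BJ)/def2-SVP in the gas phase. Then come a reaction energy that comes to -39.2 kcal/mol in electronic energy between the separate, relaxed molecules of the two sides at ωB97M-V/def2-TZVP//B3LYP-D3(BJ)/def2-SVP in the gas phase and a reaction energy that comes to -43.2 kcal/mol in electronic energy between the separate, relaxed molecules of the two sides at ωB97X-D/def2-TZVP//B3LYP-D3(BJ)/def2-SVP in the gas phase.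

B: Back to the barrier. How far does each single point stand from the geometry's own level? Take them in the same order.

A: From B3LYP-D3(BJ)/def2-SVP to M06-2X/6-311+G(d,p)//B3LYP-D3(BJ)/def2-SVP the barrier, counted from the reactant at its lowest located minimum, rises by 6.1 kcal/mol; both barriers are in electronic energy in the gas phase. Next, from B3LYP-D3(BJ)/def2-SVP to PBE0-D3(BJ)/def2-TZVP//B3LYP-D3(BJ)/def2-SVP the barrier, counted from the reactant at its lowest located minimum, rises by 4.7 kcal/mol; both barriers are in electronic energy in the gas phase.

B: And the remaining two?

A: Taking them in turn, from B3LYP-D3(BJ)/def2-SVP to ωB97M-V/def2-TZVP//B3LYP-D3(BJ)/def2-SVP the barrier, counted from the reactant at its lowest located minimum, rises by 4.2 kcal/mol; both barriers are in electronic energy in the gas phase. Finally, from B3LYP-D3(BJ)/def2-SVP to ωB97X-D/def2-TZVP//B3LYP-D3(BJ)/def2-SVP the barrier, counted from the reactant at its lowest located minimum, rises by 4.9 kcal/mol; both barriers are in electronic energy in the gas phase.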